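Student: How would I work out, from the structures alone, how high the barrier is when a carboxyl group shifts from one end of an allyl unit to the other, and how long the two partial bonds are at the top?

Let us set it as a proper problem. The reaction is `C[CH:4]([C:9](=O)O)[C:3](N)=[CH2:5]>>C/[CH:4]=[C:3](\N)[CH2:5][C:9](=O)O`. Wanted are the barrier and the lengths of C9-C4 and C5-C9 at the transition state. The convention for the answer: unless something else is named, an energy here is an electronic energy at B3LYP-D3/TZVP in the gas phase, and a barrier is counted from the reactant as the data set optimised it on its own. The energies are the RGD1 data set's own, at B3LYP-D3/TZVP; the set assigned the saddle point to this reaction with a trained classifier and reports no path followed from it at a DFT level; bond orders and charges are ours, at B3LYP-D3(BJ)/def2-SVP on the data set's geometries. The data set lists this step in the opposite direction: the side told here as the reactant is the one that it lists as the product, and the barrier told here is counted from the data set's own energies of the saddle point and of that side.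

Now the solution, beginning with the drawn structures. In the reactant, C4 bears a methyl group, a hydrogen, the carboxyl carbon C9 and the carbon C3. C3 bears the amino group and is double-bonded to the methylene carbon C5. In the product, C9 sits on C5, and the double bond is drawn between C3 and C4. So four bonds change. C9-C4 breaks. C5-C9 forms. C5-C3 drops to a single bond. C3-C4 rises to a double bond. Nothing leaves the molecule, and the product side is one molecule. The reacting atoms C9, C4, C3 and C5 make a ring of four atoms at the transition state, with C9 bound to both ends of the three-carbon unit.

What would one expect from this picture? The forecaster reasoned that the amino group on C3 should steady positive character on the three-carbon unit as the old bond stretches, while the carboxyl carbon with its two oxygens could take up negative charge. It reasoned that such a division of charge would be costly without a surrounding medium, but cheaper than a migration without that help. The forecaster thought that C9 would have to lift away from C4 to reach C5, and that the three-carbon unit would have to flatten, so it expected a high barrier that could nonetheless be overcome. For the geometry the forecaster pictured a bridging arrangement with both partial bonds stretched beyond ordinary single-bond length. It argued that C5 should be the easier terminus to approach, so the forming bond was expected to be a shade shorter than the breaking one.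

Next, the energy. For the climb the calculation gives a 61.5 kcal/mol barrier in electronic energy at B3LYP-D3/TZVP in the gas phase (above the reactant as the data set optimised it on its own). On the barrier height: the blind forecast of 42.0 kcal/mol for the barrier in electronic energy at B3LYP-D3/TZVP in the gas phase (above the reactant as the data set optimised it on its own) lies 19.5 kcal/mol under the calculated value.

The two sides differ only in where the carboxyl group and the double bond stand, which raises the question of their balance. The calculation gives a -0.8 kcal/mol reaction energy in electronic energy at B3LYP-D3/TZVP in the gas phase (between the molecules of the two sides, each as the data set optimised it on its own). For the way back it gives a reverse barrier in electronic energy at B3LYP-D3/TZVP in the gas phase (above the product as the data set optimised it on its own) that comes to 62.3 kcal/mol.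

Then the geometry at the top. The calculated saddle point shows lengths of 1.73 Å for C9-C4 and 1.73 Å for C5-C9 at the transition state. On the breaking bond: the forecast of 2.28 Å for C9-C4 is 0.55 Å longer than the calculated value. On the forming bond: the forecast of 2.20 Å for C5-C9 is 0.47 Å longer than the calculated value.

How much bonding does C9 have to C4 and to C5 with such distances? A word on terms: by bond order is meant the Wiberg bond order in the IAO basis, by charge the IAO charge, at B3LYP-D3(BJ)/def2-SVP on the data set's geometries. The calculation gives a C9-C4 bond order of 0.66 at the transition state and a C5-C9 bond order of 0.67. The backbone of the three-carbon unit shows a C5-C3 bond order of 1.10 and a C3-C4 bond order of 1.08. On how far each of the two bonds to C9 has come: C9-C4 has made 30% of its change in bond order, and C5-C9 has made 70% of its change in bond order. As to the position of the saddle point between the two sides, this is a central transition state.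

What of the division of charge? The calculation puts 0.49 e on C9 at the transition state, with -0.38 e on C5 and -0.21 e on C4.

In short: a barrier of 61.5 kcal/mol in electronic energy at B3LYP-D3/TZVP in the gas phase (above the reactant as the data set optimised it on its own); C9-C4 at 1.73 Å and C5-C9 at 1.73 Å at the transition state.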